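In `C/[N:2]=[C:1](\C#N)[CH:5]=[C:6](C)[CH3:4]>>C[NH:2]/[C:1](C#N)=[CH:5]\[C:6](C)=[CH2:4]` one bond has to form, H4-N2, and one has to break, H4-C4. The hydrogen H4 leaves the methyl carbon C4, attached to C6, and arrives on the nitrogen N2 of the same molecule. The chain between those two atoms rearranges in the same step: C4-C6 rises to a double bond, C6-C5 drops to a single bond, C5-C1 rises to a double bond and C1-N2 drops to a single bond. The cyano member starts from `C/N=C(\C#N)C=C(C)C` and ends at `C=C(C)/C=C(/C#N)NC`; the propyl member starts from `CCC/C(C=C(C)C)=N\C` and ends at `C=C(C)/C=C(/CCC)NC`.

The two differ in one group, the one on C1: a cyano group in one member, a propyl group in the other. As drawn, neither H4-N2 nor H4-C4 touches C1, yet C1 is bonded directly to N2, the atom that receives H4, and it carries C1-N2 and C5-C1. From C4, the atom that gives up H4, the group on C1 is separated by C5 and C6. How high is the barrier with each group on C1? Does N2, the atom beside the group, take up H4 differently at the transition state? What charge sits on C4 there, and where does the step end?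

As a convention, unless something else is named, barriers are counted from the reactant at its lowest located minimum and given in electronic energy, in the gas phase, at ωB97M-V/def2-TZVP//B3LYP-D3(BJ)/def2-SVP. The comparison of the two groups runs from propyl to cyano: going from the propyl member to the cyano member raises the barrier in electronic energy above the reactant at its lowest located minimum at ωB97M-V/def2-TZVP//B3LYP-D3(BJ)/def2-SVP in the gas phase by 1.9 kcal/mol, from 27.5 kcal/mol to 29.4 kcal/mol.

Now the transition state of each member. By bond order is meant the Wiberg bond order in the IAO basis, by charge the IAO charge, at B3LYP-D3(BJ)/def2-SVP. The group stands beside N2. The bond to ask about next is H4-N2, then its partner H4-C4. How long is each of them at the saddle point, and how are H4 and N2 charged? Here the two members are about the same in the H4-N2 distance, the H4-C4 distance, the charge on H4 and the charge on N2, all at the transition state. How do the two bonds to H4 stand against each other within each member? At the transition state of the propyl member, H4-C4 and H4-N2 are about equally far along, and at the transition state of the cyano member, H4-C4 and H4-N2 are about equally far along. As for its place on the path, the transition state is central in both members.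

The atom that gives up H4 remains. What charge does C4 carry at the saddle point? The charge on C4 at the transition state of the propyl member, -0.48 e, is more negative than that at the transition state of the cyano member, -0.45 e.

Where does the step end? Both products hold the former H4 on N2 and, as drawn, a double bond C4-C6. The reaction energy in electronic energy between the reactant and the product, each at its lowest located minimum at ωB97M-V/def2-TZVP//B3LYP-D3(BJ)/def2-SVP in the gas phase for the propyl member, 3.0 kcal/mol, and that for the cyano member, 2.8 kcal/mol, are about the same.

A second pair of barriers stands beside the first: the barrier in electronic energy above the reactant at its lowest located minimum at B3LYP-D3(BJ)/def2-SVP in the gas phase for the cyano member, 25.0 kcal/mol, is higher than that for the propyl member, 23.1 kcal/mol.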